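Start with `Fc1c[cH:6][cH:11][cH:2][c:10]1[O:3][CH2:8][CH:4]=[CH2:5]`, an allyl ether of a benzene ring that carries fluorine on the carbon next to C10. C10 bears the ether oxygen O3, and on its other side stands C2, which carries only a hydrogen. O3 is joined to the methylene carbon C8, C8 to C4, and C4 to the terminal alkene carbon C5. In the step to `FC1=C[CH:6]=[CH:11][C@@H:2]([CH2:5][CH:4]=[CH2:8])[C:10]1=[O:3]` the bond C2-C5 forms and O3-C8 breaks. C10-O3 rises to a double bond, and so the ring carbon C10 becomes a carbonyl carbon. C8-C4 rises to a double bond, while C4-C5 drops to a single bond. C2 ends up tetrahedral, with the allyl group and its hydrogen on it. Six of the labelled atoms form the ring of the transition state, and its shape is a boat.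

From the structures one would expect a costly climb. The forecaster reasoned that the benzene ring gives up its special stability on the way to the saddle point, and it reasoned that this should put the barrier above that of an open-chain allyl vinyl ether. The forecaster judged that the boat should cost some further energy over a chair. The forecaster thought that fluorine would change the barrier only slightly. For the energy of reaction, the forecaster argued that the new carbonyl group and the new carbon-carbon single bond should largely repay the loss in the ring, so that the product would lie marginally below the reactant.

Now to the height of the climb; energies are given in electronic energy at ωB97M-V/def2-TZVP//B3LYP-D3(BJ)/def2-SVP in the gas phase, unless something else is named, and a barrier is counted from the reactant at its lowest located minimum. The saddle point stands for a 43.8 kcal/mol barrier in electronic energy above the reactant at its lowest located minimum at ωB97M-V/def2-TZVP//B3LYP-D3(BJ)/def2-SVP in the gas phase. On the height of the climb, the blind forecast of 37.0 kcal/mol for the barrier in electronic energy above the reactant at its lowest located minimum at ωB97M-V/def2-TZVP//B3LYP-D3(BJ)/def2-SVP in the gas phase came out 6.8 kcal/mol too low. The two sides of the equation are set apart by a reaction energy in electronic energy between the separate, relaxed molecules of the two sides at ωB97M-V/def2-TZVP//B3LYP-D3(BJ)/def2-SVP in the gas phase that comes to 9.4 kcal/mol. The blind forecast of -3.0 kcal/mol for the reaction energy in electronic energy between the separate, relaxed molecules of the two sides at ωB97M-V/def2-TZVP//B3LYP-D3(BJ)/def2-SVP in the gas phase came out 12.4 kcal/mol too low.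

The same saddle point carries other numbers as well. With the vibrations' lowest levels counted in, one gets a 41.9 kcal/mol barrier in electronic energy with zero-point energy above the reactant at its lowest located minimum at ωB97M-V/def2-TZVP//B3LYP-D3(BJ)/def2-SVP in the gas phase. The enthalpy of activation is the difference in heat content between saddle point and reactant, thermal energy included. Here the calculation finds a 41.8 kcal/mol barrier in enthalpy above the reactant at its lowest located minimum at ωB97M-V/def2-TZVP//B3LYP-D3(BJ)/def2-SVP in the gas phase. Next comes a 42.6 kcal/mol barrier in free energy (harmonic, 1 atm) above the reactant at its lowest located minimum at ωB97M-V/def2-TZVP//B3LYP-D3(BJ)/def2-SVP in the gas phase. Treating the soft vibrations differently leaves a 42.3 kcal/mol barrier in free energy (low modes after Grimme, 1 atm) above the reactant at its lowest located minimum at ωB97M-V/def2-TZVP//B3LYP-D3(BJ)/def2-SVP in the gas phase, and the other standard state leaves a 42.3 kcal/mol barrier in free energy (low modes after Grimme, 1 M) above the reactant at its lowest located minimum at ωB97M-V/def2-TZVP//B3LYP-D3(BJ)/def2-SVP in the gas phase.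

Last, the method: on the geometries optimised at B3LYP-D3(BJ)/def2-SVP, the saddle point's and those of the minima on both sides, the barrier in electronic energy above the reactant at its lowest located minimum in the gas phase comes to 36.7 kcal/mol at B3LYP-D3(BJ)/def2-SVP, 38.2 kcal/mol at B3LYP/6-31G(d), 35.2 kcal/mol at B3LYP-D3(BJ)/6-31G(d), 43.8 kcal/mol at M06-2X/6-311+G(d,p) and 43.8 kcal/mol at ωB97M-V/def2-TZVP. Against the geometry's own method, going from B3LYP-D3(BJ)/def2-SVP to M06-2X/6-311+G(d,p)//B3LYP-D3(BJ)/def2-SVP, in electronic energy in the gas phase, raises the barrier, counted from the reactant at its lowest located minimum, by 7.1 kcal/mol.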